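How far does the barrier of a step like this one depend on the calculation behind it, and what do I allow for on the next step of its kind?

Start with the groups in the drawing, `[H]/N=[C:4](\[N:9]=[C:3](/C)N)[N:5](C)C>>C[C:3](N)([N:9]=[C:4]=N)[N:5](C)C`: C4 carries a dimethylamino group through N5 and also a doubly bonded nitrogen with one hydrogen, while C3 carries a methyl group and an amino group. This step is classed by the bonds that change in it: a carbon-nitrogen bond forms, a carbon-nitrogen bond breaks, a carbon-nitrogen single bond becomes a double bond and a carbon-nitrogen double bond becomes a single bond; the other members are steps that start from one molecule, taken from a public data set and computed anew, that share this pattern. For the class it counts which bonds change and which of them share an atom, nothing else in the molecule; no member has more than 10 non-hydrogen atoms.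

The reactant is a neutral open chain with no ring. C3 is doubly bonded to N9, and N9, which bears no hydrogen, is singly bonded to C4. The step takes a single molecule to a single molecule, and the dimethylamino group changes carbon across N9. N5-C4 breaks and the new bond N5-C3 forms. C3-N9 drops to a single bond and C4-N9 rises to a double bond. At the saddle point the reacting atoms N5, C3, N9 and C4 form a ring of four atoms. What is new in the product is a carbodiimide unit, with C4 double-bonded to N9 and to the nitrogen with its hydrogen, and a saturated C3 that bears the methyl group, the amino group, N5 and N9 by four single bonds.

Electronic energies in the gas phase, barriers from the minimum at the reactant end of the path; both levels on geometries from B3LYP-D3(BJ)/def2-SVP. This step's barrier reads 44.9 kcal/mol at M06-2X/def2-TZVP and 44.3 kcal/mol at ωB97M-V/def2-TZVP, a move by -0.6 kcal/mol. For that change the class's median is -1.6 kcal/mol over 116 steps computed alike; eight of ten lie between -2.4 kcal/mol and -0.6 kcal/mol; this step lies at the upper edge of that span. For a next step of this class computed alike, add the class's median to its barrier at M06-2X/def2-TZVP and allow 1.0 kcal/mol either way for the barrier at ωB97M-V/def2-TZVP: eight of ten or more of the counted steps lay inside. With nothing added this step's barriers at M06-2X/def2-TZVP and at ωB97M-V/def2-TZVP lie 0.6 kcal/mol apart; with the median added the sum reads 43.3 kcal/mol and misses by 1.0 kcal/mol: within the allowance; on this step the median added makes the miss larger, not smaller. This step belongs to the 116 steps counted.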